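The structures as drawn, `O=c1ccn(C[C@]2(C[OH:8])C[C@@H]2CO)c(=O)[nH]1.CN(C)c1cc[n+:9]([C:5](C)=O)cc1.CC(=O)[O-:1]>>C[C:5](=O)[O:8]C[C@@]1(Cn2ccc(=O)[nH]c2=O)C[C@@H]1CO.CC(=O)[OH:1].CN(C)c1cc[n:9]cc1`, place a methyl group and a carbonyl oxygen on C5, and C5 is also bonded to N9, the ring nitrogen that carries the formal positive charge of the acetyl dimethylaminopyridinium. A dimethylamino group stands on the ring carbon para to N9. O8 is the oxygen of a hydroxymethyl group on a quaternary carbon of a three-membered ring. That ring carbon also bears a methylene group carrying the uracil ring, and the neighbouring ring carbon bears a second hydroxymethyl group. H8 is bonded to O8, and O1 is the acetate oxygen drawn with the formal negative charge. Between the two sides of the reaction, O8-C5 forms and C5-N9 breaks; O8-H8 breaks and H8-O1 forms. The change drawn is an acyl transfer from an acyl pyridinium ion to an alcohol, with a carboxylate taking the proton. What does the saddle point look like: is C5 bonded to both O8 and N9, and where does H8 stand between O8 and O1? How high is the barrier, and where does the step finish?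

For the breaking bonds, the calculation gives C5-N9 at 1.46 Å in the path's first minimum and O8-H8 measuring 1.01 Å in the path's first minimum. The computed geometry of the saddle point has 1.96 Å for O8-C5 and 1.22 Å for H8-O1 and 1.54 Å for C5-N9 and 1.19 Å for O8-H8 at the saddle point. For the forming bonds, the comparison is O8-C5 measuring 1.37 Å at the product end and H8-O1 measuring 0.98 Å at the product end. Next comes the bonding itself: GFN2-xTB supplied the Wiberg bond orders. The forming bonds show an O8-C5 bond order of 0.30 at the saddle point and an H8-O1 bond order of 0.41. The breaking bonds show a C5-N9 bond order of 0.81 and an O8-H8 bond order of 0.41.

A neural network potential named OrbMol v2 supplied both geometries and energies. The potential approximates ωB97M-V/def2-TZVPD. Electronic energies were corrected by a small network trained on similar steps at the potential's target DFT level. For the energies, gas-phase electronic energy is meant, counted from the path's first minimum; at the start of the path the molecules lie together as a single complex. The calculation returns an 8.9 kcal/mol barrier. For the step as a whole, the computed value is an energy change of -16.6 kcal/mol from the first minimum to the last, the products staying together as one complex. Only one starting arrangement and conformer of the partners was followed. Zero-point energy is not part of the electronic energies, and a hydrogen moves in this step. The path ends with the pyridine off the carbon, and a shallow adduct in between cannot be ruled out at the reference level.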